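Reading `COC(=O)[N:3]=[N+:6]=[N-:4].FC(F)C[C:7]#[CH:8]>>COC(=O)[n:3]1[n:6][n:4][cH:8][c:7]1CC(F)F` from the groups outward, N3 carries a methoxycarbonyl group, with its carbonyl carbon bonded straight to that nitrogen, and C7 carries a side chain: a methylene joined to a carbon with two fluorines and one hydrogen. The step drawn here, read from left to right, is a 1,3-dipolar cycloaddition of an azide to an alkyne. The azide, `COC(=O)[N:3]=[N+:6]=[N-:4]`, is a chain of three nitrogens, N3, N6 and N4, drawn with a double bond between each pair of neighbours, a formal plus charge on N6 and a formal minus charge on N4. N4 is the open end of the chain and bears no group. The alkyne, `[CH:8]#[C:7]CC(F)F`, has its triple bond between C7 and C8, and C8 is the end carbon, with one hydrogen on it. Two bonds form: N3-C7 joins the nitrogen bearing the methoxycarbonyl group to the carbon bearing the side chain, and N4-C8 joins the open end of the azide to the carbon bearing the hydrogen. The product, `COC(=O)[n:3]1[n:6][n:4][cH:8][c:7]1CC(F)F`, is a five-membered ring of three nitrogens and two carbons, with no formal charges. The methoxycarbonyl group and the side chain stand on neighbouring ring atoms. N6-N4, drawn double in the azide, and C7-C8, drawn triple in the alkyne, are ring bonds in the product. Every barrier here is an electronic energy at B3LYP-D3(BJ)/def2-SVP; a solvent model enters by single points alone, on the geometries optimised in the gas phase; barriers are heights above the separated molecules. From the gas phase to a conductor-like polarizable continuum model of toluene this step's barrier goes from 11.5 kcal/mol to 13.1 kcal/mol, a shift of +1.6 kcal/mol with the change of medium. With 486 steps of this class counted, the shift of the barrier has +1.1 kcal/mol as its median and +0.6 kcal/mol to +1.7 kcal/mol as the span of eight in ten; this step is one of the counted; it lies within that span. If a further step of this class is in question, the class's rule gives that step's barrier in the conductor-like model of toluene as the one in the gas phase plus 1.1 kcal/mol; the margin on that is 0.6 kcal/mol (so far does the span reach from its median); the margin tells how well the one medium's barrier can stand in for the other's, nothing on the continuum model's accuracy; the margin of this class is larger than half of its median shift (0.6 kcal/mol against 1.1 kcal/mol): in eight of ten counted steps the barrier shifts the same way, by +0.6 kcal/mol at one end and +1.7 kcal/mol at the other. On the present step 11.5 kcal/mol plus 1.1 kcal/mol comes out at 12.6 kcal/mol; the barrier computed in the conductor-like model of toluene is 13.1 kcal/mol, a distance of 0.5 kcal/mol, inside the margin; the barrier in the gas phase, left as it is, lies 1.6 kcal/mol from the value computed in the conductor-like model of toluene. B3LYP-D3(BJ)/def2-SVP puts this step's gas-phase barrier too low: on the same geometries ωB97M-V/def2-TZVP gives 18.9 kcal/mol.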